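Question: how does the formyl group of `C/N=C(\N)OC=O` travel from oxygen to nitrogen to give `CN(C=O)C(N)=O`, and what does the path look like from one end to the other?

Start with the groups on the reacting atoms. In the labelled reactant `C/[N:5]=[C:1](\N)[O:6][CH:9]=O`, C1 is the central carbon: it carries an amino group, a double bond to N5 and a single bond to O6. N5 bears a methyl group. O6 is tied to the formyl carbon C9, which carries one hydrogen and its own carbonyl oxygen. In the labelled product `C[N:5]([CH:9]=O)[C:1](N)=[O:6]`, the formyl group sits on N5, and C1 is the carbonyl carbon of a urea. As drawn, C9-N5 forms and C9-O6 breaks. Alongside, C1-O6 rises to a double bond and C1-N5 drops to a single bond. The atoms N5, C1, O6 and C9 close a ring of four atoms at the transition state.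

What would one expect from the structures alone? The forecaster reasoned that this is an acyl substitution folded into a small ring. It reasoned that the amino group on C1 and the methyl group on N5 should make N5 a reasonable nucleophile, and that the product should be the better arrangement of the two. The forecaster argued that the four-membered ring would tax the attack, and it thought that this cost weighed against the push and the pull would set the height of the barrier. The forecaster judged that such a step should have its transition state midway along the path. It expected the attack of N5 on C9 to come first, with O6 expected to let go of C9 only afterwards. The forecaster pictured an addition stage and then an elimination stage over one saddle.

Now the path itself. Two conventions are needed: energies are given in electronic energy at B3LYP-D3(BJ)/def2-SVP in the gas phase, unless something else is named, and a barrier is counted from the minimum at the reactant end of the path, and the bond orders are of Wiberg's kind, in the IAO basis.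

On the climb, the thing to look at is the distance from N5 to the formyl carbon, set beside the bond that still holds this carbon to O6. The calculation gives a point there: 25% into the stretch of the path in which the bonds change, the electronic energy at B3LYP-D3(BJ)/def2-SVP in the gas phase stands at 12.0 kcal/mol above the minimum at the reactant end of the path; C9-N5 is 2.20 Å long (bond order 0.13), C9-O6 is 1.45 Å long (0.83).

Next comes the top of the path. The calculation places a 19.1 kcal/mol barrier in electronic energy above the minimum at the reactant end of the path at B3LYP-D3(BJ)/def2-SVP in the gas phase there, and beside it a 20.0 kcal/mol barrier in electronic energy above the minimum at the reactant end of the path at ωB97M-V/def2-TZVP//B3LYP-D3(BJ)/def2-SVP in the gas phase. On the height: the blind forecast of 32.0 kcal/mol for the barrier in electronic energy above the minimum at the reactant end of the path at B3LYP-D3(BJ)/def2-SVP in the gas phase came out 12.9 kcal/mol too high. On the place of the saddle: the blind forecast that the transition state would be central holds: judged by how far the bond changes have come, the transition state is central.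

Beyond the saddle the same two bonds at C9 are the ones to watch, now with an eye on which of them holds the formyl carbon. According to the calculation, 49% into the stretch of the path in which the bonds change, the electronic energy at B3LYP-D3(BJ)/def2-SVP in the gas phase stands at 16.1 kcal/mol above the minimum at the reactant end of the path; C9-N5 is 1.71 Å long (bond order 0.64), C9-O6 is 1.84 Å long (0.36).

Which of the two bonds at C9 moves first? On the sequence: the blind forecast that C9-N5 would change before C9-O6 along the path does not hold: along the path C9-O6 and C9-N5 change together.

What remains is the overall form of the path from reactant end to product end. On that form: the forecast that the path would run in two stages holds: the path runs in two stages through a single transition state, with no minimum between them.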